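A: The step as drawn: `c12ccccc2c(c([nH]1)-c1cccc(Cl)c1)[C:5](c1c2c([nH]c1-c1cc(ccc1)Cl)cccc2)=[CH2:7].C[C:6](C)C>>c1cccc2c(c([nH]c21)-c1cccc(Cl)c1)[C:5]([CH2:7][C:6](C)(C)C)c1c(-c2cc(Cl)ccc2)[nH]c2c1cccc2`. C7-C6 is the one bond that forms, and C7-C5 falls to a single bond; as drawn, none breaks.

B: What sits on those atoms?

A: C7 is a methylene carbon with two hydrogens. C6 carries three methyl groups. C5 carries two identical groups, each an indole with a meta-chlorophenyl group on the ring carbon next to nitrogen.

B: And the unpaired electron?

A: On C6 in the tert-butyl radical, on C5 in the product. In kind, the step is an addition of a carbon radical at the methylene carbon of a vinyl arene.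

B: So the incoming carbon attaches at C7, the atom with only hydrogens besides C5. How long is the new bond at the saddle point, and how far has C7-C5 stretched there?

A: The substrate shows a C7-C5 length of 1.33 Å at the reactant end. The optimised structure shows a C7-C6 length of 2.39 Å at the saddle point and C7-C5 at 1.36 Å in the transition structure. The new radical shows C7-C6 at 1.56 Å at the product end of the path and C7-C5 at 1.50 Å at the product end of the path.

B: What is the barrier, and what energy does the step come out at?

A: For the energies, numbers mean gas-phase electronic energy, measured from the complex of both partners. The source of energies and geometries is a neural network potential, OrbMol v2. The calculation finds a barrier of 4.8 kcal/mol. Next comes a -30.4 kcal/mol reaction energy, from the first minimum to the last. The start is one located arrangement of the partners, in one conformer, which need not be the lowest. The potential was fitted to ωB97M-V in def2-TZVPD.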